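`[Au+:4]<-1(<-[C:2](C)#[C:5]1c1cccc(c1[NH2:3])NC(c1cc(Br)c2c(cccc2)c1O)=[O:1])<-[P:6](C)(C)C`

Our organic partner is an aniline carrying a propynyl group, bound to gold atom Au4 through the alkyne carbons C5 and C2. The amine N3 stands on the benzene ring between that alkyne and an amide nitrogen, and it holds its hydrogens, H3 among them. The amide carbonyl, with its oxygen O1, joins a naphthalene that bears a bromine and, on the carbon next to the point of attachment, a hydroxyl group. Here is the step: `[Au+:4]<-1(<-[C:2](C)#[C:5]1c1cccc(c1[NH2:3])NC(c1cc(Br)c2c(cccc2)c1O)=[O:1])<-[P:6](C)(C)C>>[Au:4]([C:5]1c2cccc(NC(c3cc(Br)c4c(c3O)cccc4)=[O:1])c2[NH2+:3][C:2]=1C)<-[P:6](C)(C)C`. The origin of the structures and energies is a neural network potential, OrbMol v2. An arrow in the drawing marks a ligand atom that lends electrons to the metal, and neighbouring carbons with arrows are held side-on as one unit. The ligands on Au4 at the start include trimethylphosphine. The step is the closure of a five-membered ring by a neighbouring heteroatom on a gold-bound alkyne. As the drawing has it, C2-N3 forms while Au4-C2 breaks. The system is a singly charged cation, computed without a counterion.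

The end of the drawing reads as an indole. Its new ring holds N3, C2, C5 and the benzene carbons that carried the amine and the alkyne. Au4 sits on C5 with its phosphine still attached, C2 keeps its methyl group, and N3 keeps H3. The amide and the naphthalene come through untouched.

The drawing leaves some questions open. How far apart are N3 and C2 when the step reaches its top? Has gold already begun to leave C2 by then, and does it settle onto C5? What becomes of the alkyne? Does H3 stay within reach of O1 along the way?

C2-N3 is 2.40 Å at the top and 1.50 Å at the finish. Au4-C2 is 2.67 Å at the top, against 2.28 Å at the outset and 3.06 Å at the finish. Au4-C5 passes from 2.32 Å at the outset to 2.12 Å at the top and to 2.07 Å at the finish. C5-C2 passes from 1.23 Å through 1.25 Å at the top to 1.34 Å. The angle Au4-C5-C2 runs from 73° through 101° at the top to 127°. The angle P6-Au4-C5 is 175° at the top and 180° at the finish. At the outset H3···O1 is 2.0 Å, at the top 2.0 Å, at the finish 1.8 Å.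

That leaves the energies. OrbMol v2 approximates ωB97M-V/def2-TZVPD, and a small network taught at that level on similar steps corrected its electronic energies. Zero-point energy is left out of the electronic energies. Counting starts at the first minimum, in gas-phase electronic energy. The step carries a barrier that comes to 11.3 kcal/mol. The path started from a single initial conformer. The step ends 15.8 kcal/mol below its start. Just this step of the cycle was computed.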